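What do we mean by "the barrier" of this step, when several numbers can be quoted for it?

Start with the groups around the reacting atoms in the step as drawn: `Cl[C:4]#[N+:5][N-:6]c1ccccc1.Fc1cc(F)cc([C:2]#[CH:7])c1>>Fc1cc(F)cc(-[c:2]2[n:6](-c3ccccc3)[n:5][c:4](Cl)[cH:7]2)c1`. In the first partner, C4 carries a chlorine atom, N6 carries a phenyl ring, and N5 stands between them. In the second partner, C2 carries the difluorophenyl ring and C7 carries a hydrogen atom. Two bonds form, C4-C7 and N6-C2, and they close a ring.

As drawn, from left to right, this step is a 1,3-dipolar cycloaddition of a nitrile imine to an alkyne.

From these structures one would expect a facile step. The forecaster reasoned that the aryl groups and a weaker regiochemical match should push the barrier up a little. The forecaster expected a negative reaction energy because the triple bond should be a high-energy starting unit and an aromatic ring should form.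

Every number that comes now belongs to one and the same saddle point, and each one is correct in its own terms. To begin, we fix the convention: the level is ωB97M-V/def2-TZVP//B3LYP-D3(BJ)/def2-SVP in the gas phase, the energies are given in electronic energy and a barrier is counted from the separated molecules, unless something else is named. On that footing the calculation gives a barrier of 2.2 kcal/mol in electronic energy above the separated molecules at ωB97M-V/def2-TZVP//B3LYP-D3(BJ)/def2-SVP in the gas phase.

The blind forecast of 14.0 kcal/mol for the barrier in electronic energy above the separated molecules at ωB97M-V/def2-TZVP//B3LYP-D3(BJ)/def2-SVP in the gas phase was 11.8 kcal/mol too high.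

Now we walk through the kinds of energy. Zero-point energy brings us to a barrier of 2.5 kcal/mol in electronic energy with zero-point energy above the separated molecules at ωB97M-V/def2-TZVP//B3LYP-D3(BJ)/def2-SVP in the gas phase. The enthalpy of activation is the enthalpy difference between the saddle point and its starting point: the electronic energy plus zero-point energy, the thermal energy of the molecules and the pressure-volume term. For this step the enthalpy comes to a barrier of 2.5 kcal/mol in enthalpy above the separated molecules at ωB97M-V/def2-TZVP//B3LYP-D3(BJ)/def2-SVP in the gas phase. Free energy is the next kind, and here we find a barrier of 15.1 kcal/mol in free energy (harmonic, 1 atm) above the separated molecules at ωB97M-V/def2-TZVP//B3LYP-D3(BJ)/def2-SVP in the gas phase. Treating the low modes differently leads to a barrier of 16.6 kcal/mol in free energy (low modes after Grimme, 1 atm) above the separated molecules at ωB97M-V/def2-TZVP//B3LYP-D3(BJ)/def2-SVP in the gas phase. A change of standard state leads to a barrier of 13.2 kcal/mol in free energy (harmonic, 1 M) above the separated molecules at ωB97M-V/def2-TZVP//B3LYP-D3(BJ)/def2-SVP in the gas phase. Applying both treatments leads to a barrier of 14.7 kcal/mol in free energy (low modes after Grimme, 1 M) above the separated molecules at ωB97M-V/def2-TZVP//B3LYP-D3(BJ)/def2-SVP in the gas phase.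

Next, where does the count start? Up to this point it has started from the separated molecules. The two partners can also sit together as a complex at the reactant end of the path, and that minimum is a starting point of its own. Counting from there, the calculation has a barrier of 9.6 kcal/mol in electronic energy above the complex of the two partners at ωB97M-V/def2-TZVP//B3LYP-D3(BJ)/def2-SVP in the gas phase. The same zero in free energy gives a barrier of 11.3 kcal/mol in free energy (harmonic, 1 M) above the complex of the two partners at ωB97M-V/def2-TZVP//B3LYP-D3(BJ)/def2-SVP in the gas phase.

One further question is how far apart the two zeros lie. Counted from the complex of the two partners the barrier in electronic energy at B3LYP-D3(BJ)/def2-SVP in the gas phase is 9.3 kcal/mol higher than counted from the separated molecules. One caution: in a basis of this size each partner borrows the other's basis functions once the two are close, which lowers the complex and the transition state by a few kcal/mol against the separated molecules (basis-set superposition).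

Finally, where does the step lead? The path ends with a -108.9 kcal/mol reaction energy in electronic energy between the minima at the two ends of the path at ωB97M-V/def2-TZVP//B3LYP-D3(BJ)/def2-SVP in the gas phase. The geometry level has a -102.5 kcal/mol reaction energy in electronic energy between the minima at the two ends of the path at B3LYP-D3(BJ)/def2-SVP in the gas phase. The separate molecules show a -116.3 kcal/mol reaction energy in electronic energy between the separate, relaxed molecules of the two sides at ωB97M-V/def2-TZVP//B3LYP-D3(BJ)/def2-SVP in the gas phase.

The blind forecast of -70.0 kcal/mol for the reaction energy in electronic energy between the separate, relaxed molecules of the two sides at ωB97M-V/def2-TZVP//B3LYP-D3(BJ)/def2-SVP in the gas phase was 46.3 kcal/mol too high.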